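`COc1ccc([C:8](=[O:5])[SiH:1](C)C)cc1`

Let us put the step on the board and name the bonds that have to be made and broken, Si1-O5 and Si1-C8: `COc1ccc([C:8](=[O:5])[SiH:1](C)C)cc1>>COc1ccc([C:8][O:5][SiH:1](C)C)cc1`. Reading from left to right, Si1-O5 forms and Si1-C8 breaks. C8-O5 drops to a single bond. Silicon keeps its hydrogen and its two methyl groups on both sides of the arrow, and the ring with its methoxy group stays on C8. On the right, C8 has two neighbours, the ring carbon and O5.

As drawn, from left to right, this step is a 1,2-shift of silicon from carbon to oxygen in an acylsilane.

Between these two minima we need a saddle point. The saddle point and the minima on both sides are optimised at B3LYP-D3(BJ)/def2-SVP, and every other level we bring in is a single point on those structures. Here the level is B3LYP-D3(BJ)/def2-SVP in the gas phase, energies are told in electronic energy and a barrier is measured from the reactant at its lowest located minimum, save where something else is named. Two questions are open. What does going to each of the other levels do to the barrier? And what barrier and what reaction energy do we then write down at each level?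

Two of the other levels share one basis set, and we take them in turn. Going from B3LYP-D3(BJ)/def2-SVP to B3LYP/6-31G(d)//B3LYP-D3(BJ)/def2-SVP, in electronic energy in the gas phase, lowers the barrier, counted from the reactant at its lowest located minimum, by 3.7 kcal/mol. With the second of the pair, going from B3LYP-D3(BJ)/def2-SVP to B3LYP-D3(BJ)/6-31G(d)//B3LYP-D3(BJ)/def2-SVP, in electronic energy in the gas phase, lowers the barrier, counted from the reactant at its lowest located minimum, by 2.2 kcal/mol. Two further levels remain on the board. For the third, going from B3LYP-D3(BJ)/def2-SVP to M06-2X/6-311+G(d,p)//B3LYP-D3(BJ)/def2-SVP, in electronic energy in the gas phase, lowers the barrier, counted from the reactant at its lowest located minimum, by 3.0 kcal/mol. For the fourth, going from B3LYP-D3(BJ)/def2-SVP to ωB97X-D/def2-TZVP//B3LYP-D3(BJ)/def2-SVP, in electronic energy in the gas phase, lowers the barrier, counted from the reactant at its lowest located minimum, by 4.2 kcal/mol.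

Now we write the barriers themselves in the same order, and the calculation opens with a barrier that comes to 35.0 kcal/mol in electronic energy above the reactant at its lowest located minimum at B3LYP-D3(BJ)/def2-SVP in the gas phase. Then comes a barrier that comes to 31.3 kcal/mol in electronic energy above the reactant at its lowest located minimum at B3LYP/6-31G(d)//B3LYP-D3(BJ)/def2-SVP in the gas phase. Next on the board stands a barrier that comes to 32.8 kcal/mol in electronic energy above the reactant at its lowest located minimum at B3LYP-D3(BJ)/6-31G(d)//B3LYP-D3(BJ)/def2-SVP in the gas phase. The third single point gives a barrier that comes to 32.0 kcal/mol in electronic energy above the reactant at its lowest located minimum at M06-2X/6-311+G(d,p)//B3LYP-D3(BJ)/def2-SVP in the gas phase. The fourth gives a barrier that comes to 30.8 kcal/mol in electronic energy above the reactant at its lowest located minimum at ωB97X-D/def2-TZVP//B3LYP-D3(BJ)/def2-SVP in the gas phase.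

We turn now to the two ends of the step, the product set against the reactant. The calculation starts here from a 30.0 kcal/mol reaction energy in electronic energy between the reactant and the product, each at its lowest located minimum at B3LYP-D3(BJ)/def2-SVP in the gas phase. Beside it we write a 27.5 kcal/mol reaction energy in electronic energy between the reactant and the product, each at its lowest located minimum at B3LYP/6-31G(d)//B3LYP-D3(BJ)/def2-SVP in the gas phase. Then comes a 29.5 kcal/mol reaction energy in electronic energy between the reactant and the product, each at its lowest located minimum at B3LYP-D3(BJ)/6-31G(d)//B3LYP-D3(BJ)/def2-SVP in the gas phase. The third single point gives a 25.2 kcal/mol reaction energy in electronic energy between the reactant and the product, each at its lowest located minimum at M06-2X/6-311+G(d,p)//B3LYP-D3(BJ)/def2-SVP in the gas phase. The fourth gives a 26.5 kcal/mol reaction energy in electronic energy between the reactant and the product, each at its lowest located minimum at ωB97X-D/def2-TZVP//B3LYP-D3(BJ)/def2-SVP in the gas phase.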